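`C=C/[CH:1]=[CH:2]\[CH:5]=[CH:4]/[CH2:9]c1ccc(F)cc1`

Look at the group on C9: that is the one thing that differs between these two molecules. In one member C9 carries a 4-fluorophenyl group, and in the other it carries a benzyl group. Both members share the chain that runs from C9 through C4 and C5 and C2 to C1, as you can see in `C=C/[CH:1]=[CH:2]\[CH:5]=[CH:4]/[CH2:9]c1ccc(F)cc1` and `C=C/[CH:1]=[CH:2]\[CH:5]=[CH:4]/[CH2:9]Cc1ccccc1`.

Where does the group sit relative to the reacting atoms? Right on one of them. H9 leaves C9 and lands on C1, so C9 is an atom that loses a bond. You can follow this in `C=C/[CH:1]=[CH:2]\[CH:5]=[CH:4]/[CH2:9]c1ccc(F)cc1>>C=C[CH2:1]/[CH:2]=[CH:5]\[CH:4]=[CH:9]\c1ccc(F)cc1`. H9-C1 forms and H9-C9 breaks. Along the chain, C9-C4 and C5-C2 rise to double bonds, while C4-C5 and C2-C1 drop to single bonds.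

What do you want to know now? How high is the barrier with each group? What happens at the transition state, with the group standing on an atom that is giving up its hydrogen? And where does the step end?

Let us fix the convention for the energies: energies are given in electronic energy at ωB97M-V/def2-TZVP//B3LYP-D3(BJ)/def2-SVP in the gas phase, unless something else is named, and a barrier is counted from the reactant at its lowest located minimum. What, then, does the exchange of the group do? In the calculation, from the 4-fluorophenyl member to the benzyl member the barrier in electronic energy above the reactant at its lowest located minimum at ωB97M-V/def2-TZVP//B3LYP-D3(BJ)/def2-SVP in the gas phase goes up by 4.1 kcal/mol, from 39.0 kcal/mol to 43.1 kcal/mol.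

Now the two transition states, one beside the other. Here, bond orders are Wiberg bond orders in the IAO basis and charges are IAO charges, at B3LYP-D3(BJ)/def2-SVP. Where on the path does each saddle point stand? The computed answer is that the transition state is central in both members.

Start at C9, where the group sits: how far has H9-C9 come in each member? Then go to the other end of the shift: how far has H9-C1 come? And what charge sits on H9, on C9 and on C1? Set side by side in the calculation, the two members are about the same in the share of its change in bond order that H9-C1 has made, the share of its change in bond order that H9-C9 has made, the charge on H9, the charge on C9 and the charge on C1, all at the transition state.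

Where does the step end for each member? For the two sides of the step, the reaction energy in electronic energy between the separate, relaxed molecules of the two sides at ωB97M-V/def2-TZVP//B3LYP-D3(BJ)/def2-SVP in the gas phase for the 4-fluorophenyl member, 0.5 kcal/mol, is lower than that for the benzyl member, 4.1 kcal/mol.

One last pair of barriers is there for you to set beside the pair you have already seen. The barrier in electronic energy above the reactant at its lowest located minimum at B3LYP-D3(BJ)/def2-SVP in the gas phase for the benzyl member, 41.3 kcal/mol, is higher than that for the 4-fluorophenyl member, 35.9 kcal/mol.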